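`O=C(C(F)(F)F)[C@@H:5]1[CH2:10][C@@H:1]2[CH:11]=[CH:8][C@H:7]1[CH:3]=[CH:4]2>>O=C(C(F)(F)F)[CH:5]=[CH2:10].[cH:1]1[cH:11][cH:8][cH:7][cH:3][cH:4]1`

`Brc1ccc([C@@H:5]2[CH2:10][C@H:1]3[CH:11]=[CH:8][C@@H:7]2[CH:3]=[CH:4]3)cc1>>Brc1ccc([CH:5]=[CH2:10])cc1.[cH:1]1[cH:11][cH:8][cH:7][cH:3][cH:4]1`

One class holds both reactions shown: taken from left to right as drawn, either one is a retro-Diels-Alder loss of an alkene from a bicyclooctadiene to an arene.

The single change between the two structures is the group on C5: a trifluoroacetyl group in the trifluoroacetyl member, a 4-bromophenyl group in the 4-bromophenyl member. The left-hand side of each reaction holds one molecule, a bicyclic diene with the bridgehead carbons C1 and C7. Three bridges link these bridgeheads: C10 and C5, C11 and C8, and C4 and C3. The right-hand side holds two molecules: benzene and an alkene that carries the member's group. For both members, C1-C10 and C7-C5 are bonds of the left-hand side that are gone on the right-hand side. C5-C10 is single on the left and double on the right. The ring of C1, C11, C8, C7, C3 and C4 has double bonds at C11-C8 and C3-C4 on the left, with single bonds at C1-C11, C1-C4, C8-C7 and C7-C3; on the right, this ring is the benzene ring. The changed group is bonded directly to C5 on each side, so it sits on an atom whose bonds change. On the left, C5 is a bridge carbon; on the right, it is the substituted alkene carbon, with C10 as the methylene end. The atom of the group attached to C5 is a carbonyl carbon in the trifluoroacetyl member and a ring carbon in the 4-bromophenyl member; the fluorines and the bromine lie further off.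

A difference of 1.0 kcal/mol or less is too close to call; above that, the lower reaction energy is the more negative or less positive one; what is compared throughout is the electronic reaction energy at B3LYP-D3(BJ)/def2-SVP; for both members the reaction energy is taken between the separate, relaxed molecules of the two sides, right-hand side less left-hand side; reactants and products keep their gas-phase structures, and the solvent model is applied to these in a single-point calculation. In the gas phase, -5.1 kcal/mol is computed as the reaction energy of the trifluoroacetyl member, -8.7 kcal/mol as that of the 4-bromophenyl member: the 4-bromophenyl member is lower in reaction energy by 3.6 kcal/mol. The reaction energies in a conductor-like polarizable continuum model of toluene are -6.0 kcal/mol (the trifluoroacetyl member) and -9.6 kcal/mol (the 4-bromophenyl member), so that the 4-bromophenyl member lies 3.6 kcal/mol lower. The difference, the 4-bromophenyl member's reaction energy less the trifluoroacetyl member's, is what a formal exchange would cost or give: the 4-bromophenyl member's reaction forwards together with the trifluoroacetyl member's backwards. From the gas phase to the conductor-like model of toluene, -0.9 kcal/mol is the shift of the trifluoroacetyl member's reaction energy and -0.9 kcal/mol that of the 4-bromophenyl member's: the difference stays at -3.6 kcal/mol, the same to the tenth. From 62 reactions of this class 62 pairs were formed and counted: the median shift of a reaction energy is 0.7 kcal/mol in size, the median change of a difference 0.1 kcal/mol; eight in ten differences change by 0.3 kcal/mol or less; for the 26 pairs that can be ranked in the gas phase, the ranking in the conductor-like model of toluene is the same in 25, reversed in none and too close to call in 1; this pair is part of that count. For one more pair from the class, no correction is applied: the difference in the gas phase is taken over in the conductor-like model of toluene, and eight times out of ten that misses by 0.3 kcal/mol or less; the lower member stays the lower in 25 of 26 pairs that can be ranked; the 0.1 kcal/mol of a difference compares with 0.7 kcal/mol for a reaction energy on its own: at least double; what is measured is the change of medium, not the error of the continuum model. The rule holds exactly here: the difference is the same to the tenth at both settings; the 4-bromophenyl member stays the lower member, in the gas phase and in the conductor-like model of toluene.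

How often such an estimate holds was counted on some computed cases of the class; for further cases it may hold less often.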